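`CC(C)/[CH:8]=[S+:7]/[O-:5].CS(=O)(=O)/[CH:9]=[CH:3]/C>>CC(C)[C@H:8]1[S:7][O:5][C@H:9](S(C)(=O)=O)[C@H:3]1C`

`CC(C)/[CH:8]=[S+:7]/[O-:5].C/[CH:3]=[CH:9]/C=O>>CC(C)[C@@H:8]1[S:7][O:5][C@@H:9](C=O)[C@@H:3]1C`

Taken from left to right as drawn, the one reaction is a 1,3-dipolar cycloaddition of a sulfine (a thiocarbonyl oxide) to an alkene and so is the other.

Both members have one molecule in common on the left-hand side, the sulfine, in which C8 carries an isopropyl group and a double bond to S7, and S7 carries O5, with a formal positive charge on S7 and a formal negative charge on O5. Beside it stands an alkene, with a double bond between C3 and C9 and a methyl group on C3. The right-hand side of the methylsulfonyl member and of the formyl member is in each case one molecule, with a ring of five atoms: C8, S7, O5, C9 and C3. Two bonds are new there, C8-C3 and O5-C9. C8-S7 drops to a single bond, C3-C9 drops to a single bond, and the formal charges on S7 and O5 are gone. The one group that is changed stands on C9, an atom whose bonds change. In the methylsulfonyl member C9 carries a methylsulfonyl group, attached through sulfur; in the formyl member C9 carries a formyl group, attached through its carbon. On the left-hand side that group stands on an alkene carbon; on the right-hand side it stands on the ring carbon between O5 and C3.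

The same structures, those optimised at B3LYP-D3(BJ)/def2-SVP, are used at both levels; gas phase and electronic energy are common to the four reaction energies; for both members the reaction energy is taken between the separate, relaxed molecules of the two sides, right-hand side less left-hand side; two reaction energies within 1.0 kcal/mol of each other are too close to call; otherwise the more negative one is named as the lower.

The methylsulfonyl member has a reaction energy of -36.4 kcal/mol at B3LYP/def2-SVP, the formyl member one of -28.3 kcal/mol; the methylsulfonyl member's reaction energy is the lower of the two, by 8.1 kcal/mol.

At B3LYP-D3(BJ)/def2-SVP, -48.2 kcal/mol is computed as the reaction energy of the methylsulfonyl member, -38.7 kcal/mol as that of the formyl member: a difference of 9.5 kcal/mol, and the methylsulfonyl member lies lower.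

On paper, the formyl member's reaction forwards and the methylsulfonyl member's backwards add up to an exchange, whose energy is the formyl member's reaction energy less the methylsulfonyl member's.

On going from B3LYP/def2-SVP to B3LYP-D3(BJ)/def2-SVP the reaction energy of the methylsulfonyl member shifts by -11.8 kcal/mol, the one of the formyl member by -10.4 kcal/mol; that takes the difference from +8.1 kcal/mol to +9.5 kcal/mol: a change of 1.4 kcal/mol.

The count for this class covers 480 pairs built from 376 reactions: one reaction energy shifts by 9.4 kcal/mol and a pair's difference by 0.5 kcal/mol (median sizes); in eight pairs out of ten the difference changes by 1.2 kcal/mol at most; of 372 pairs with a lower member at B3LYP/def2-SVP, that member is still the lower at B3LYP-D3(BJ)/def2-SVP in 347, the other one in none, and the call is too close in 25; this pair was itself counted.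

Given a further pair from this class, no correction is applied: the difference at B3LYP/def2-SVP is taken over at B3LYP-D3(BJ)/def2-SVP, and eight times out of ten that misses by 1.2 kcal/mol or less; the lower member stays the lower in 347 of 372 pairs that can be ranked; for a single reaction energy the median shift is 9.4 kcal/mol, two times the difference's 0.5 kcal/mol or more; agreement between the two settings is counted; the accuracy of either level is a separate matter.

For this pair the rule is off by 1.4 kcal/mol, a miss outside the 1.2 kcal/mol that covers eight pairs in ten; the ranking is the same both times: the methylsulfonyl member lies lower at B3LYP/def2-SVP and at B3LYP-D3(BJ)/def2-SVP.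

How often such an estimate holds was counted on some computed cases of the class; for further cases it may hold less often.

The def2-SVP basis is too small for the bonds of oxidised sulfur. With the geometries unchanged, a better level, ωB97M-V/def2-TZVP, gives reaction energies of -35.3 kcal/mol for the methylsulfonyl member and -30.9 kcal/mol for the formyl member.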